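An acetyl group and a furan ring stand at the two ends of the chain that reacts in `C[C:3](=[O:2])[O:9][CH2:1][CH2:7]c1ccco1>>C[C:3]([OH:2])=[O:9].c1coc([CH:7]=[CH2:1])c1`. The step drawn here, read from left to right, is an ester pyrolysis (syn elimination of an acid from a carboxylic or carbonic ester). In the reactant, `C[C:3](=[O:2])[O:9][CH2:1][CH2:7]c1ccco1`, the acetyl carbon C3 bears a methyl group, the doubly bonded oxygen O2 and the singly bonded oxygen O9. O9 links C3 to the methylene carbon C1, which bears two hydrogens and is joined to C7, a second methylene carbon. C7 bears two hydrogens, H7 among them, and the furan ring, which it holds at the ring carbon next to the ring oxygen. That ring has five atoms, four carbons and one oxygen, and it stands on C7 alone, while the ester oxygen O9 stands on C1. The two bonds that break therefore lie on neighbouring carbons: C1-O9 at the carbon that bears the ester oxygen, and H7-C7 at the carbon that bears the ring. At the saddle point the reacting atoms O2, C3, O9, C1, C7 and H7 form a ring of six atoms. One product is acetic acid, `C[C:3](=[O:9])[OH:2]`: H7-O2 forms, C3-O2 drops to a single bond and O9-C3 rises to a double bond, so O2 now bears the former H7 and O9 is the doubly bonded oxygen. The other product is `[CH2:1]=[CH:7]c1ccco1`, the furan ring with a vinyl group: C7-C1 rises to a double bond, and C7 now bears the ring and one hydrogen, while C1 keeps its two hydrogens. Electronic energies in the gas phase, barriers from the reactant at its lowest located minimum; both levels on geometries from B3LYP-D3(BJ)/def2-SVP. 0.0 kcal/mol: by so much this step's barrier moves from B3LYP-D3(BJ)/def2-SVP, 45.7 kcal/mol, to B3LYP-D3(BJ)/def2-TZVP, 45.7 kcal/mol. In its class, 151 steps computed alike, the same change comes to -1.1 kcal/mol in the median and to between -1.7 kcal/mol and 0.0 kcal/mol in eight of ten: this step lies at the upper edge of that span. A next step of this class computed alike: its barrier at B3LYP-D3(BJ)/def2-SVP plus the class's median, give or take 1.1 kcal/mol, is what to expect at B3LYP-D3(BJ)/def2-TZVP: it held in eight of ten or more of these steps. For this step too the sum came within the allowance: 44.6 kcal/mol, 1.1 kcal/mol from its barrier at B3LYP-D3(BJ)/def2-TZVP; with nothing added the two barriers lie 0.0 kcal/mol apart; this step is one of the 151 steps counted.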